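Look with me at the bonds you have to make and break, starting from the drawing: `CC(=O)/[CH:4]=[N+:9](/C)[O-:7].C[C:3]#[C:5]Br>>CC(=O)[C@H:4]1[N:9](C)[O:7][C:5](Br)=[C:3]1C`. As drawn, from left to right, this step is a 1,3-dipolar cycloaddition of a nitrone to an alkyne.

Which bonds are new? C4-C3 forms and O7-C5 forms, and you will find no bond that breaks outright. What happens to the multiple bonds? C4-N9, a double bond in the nitrone, drops to a single bond, and C3-C5, a triple bond in the alkyne, stands as a double bond in the product. Now, what sits on these atoms? In the nitrone, C4 carries one hydrogen and an acetyl group, N9 carries a methyl group and a formal positive charge, and O7 carries a formal negative charge. In the alkyne, C3 carries a methyl group and C5 carries a bromine. And the product you see drawn? It has no formal charges, C4, N9, O7, C5 and C3 make up its ring, and C4 is a stereocentre, drawn with one configuration.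

Nothing was optimised in a solvent model: the gas-phase geometries are kept, and the energy in such a model is computed on them as they are; a barrier is counted from the separated molecules; every barrier here is an electronic energy at B3LYP-D3(BJ)/def2-SVP. This step's barrier stands at 8.7 kcal/mol in the gas phase and at 11.9 kcal/mol in a conductor-like polarizable continuum model of acetonitrile; that makes a shift of +3.2 kcal/mol. Looking at all 473 counted steps of this class, eight of ten shifts lie from +2.3 kcal/mol to +5.1 kcal/mol, around a median of +3.8 kcal/mol; this step belongs to those counted and lies within that span. If a further step of this class is in question, the class's rule gives that step's barrier in the conductor-like model of acetonitrile as the one in the gas phase plus 3.8 kcal/mol; the margin that goes with the estimate is 1.5 kcal/mol, the farthest that the span runs from its median; what the margin covers is the shift's spread among the counted steps, not a model's error. Taking this step as the case, 8.7 kcal/mol plus 3.8 kcal/mol is 12.5 kcal/mol; the barrier computed in the conductor-like model of acetonitrile is 11.9 kcal/mol; the gap, 0.6 kcal/mol, lies inside the margin; the barrier in the gas phase, left as it is, lies 3.2 kcal/mol from the value computed in the conductor-like model of acetonitrile.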